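`C[N+:6](C)([CH2-:3])[CH2:9][CH:7](C)C`

The question asks how high the barrier of the step below stands at each level of theory, what reaction energy belongs to each level, and by how much each level shifts the barrier against the level of the geometries.

The answer starts from the structures. N6 carries the positive formal charge and bears four carbon groups: two methyl groups, the methylene carbon C3 with the negative formal charge, and the methylene carbon C9. C9 is bonded to C7, and C7 bears two methyl groups and the hydrogen H7. The chain from C3 through N6, C9 and C7 to H7 holds five atoms. The reaction as drawn is `C[N+:6](C)([CH2-:3])[CH2:9][CH:7](C)C>>C[N:6](C)[CH3:3].C[C:7](C)=[CH2:9]`.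

Reading across the arrow, H7 passes from C7 to C3: H7-C3 forms, H7-C7 breaks and C9-N6 breaks. C7-C9 rises to a double bond, and N6 is left as a neutral nitrogen with three carbon groups. As drawn, from left to right, this step is an alpha',beta elimination of a free ammonium ylide over five centres, the ylide carbon taking the beta hydrogen, giving an alkene and a tertiary amine.

The saddle point and the minima on both sides were optimised at B3LYP-D3(BJ)/def2-SVP, and every other level below is a single point on those geometries. Three things stay open. How high is the barrier at that level? What reaction energy comes with it? By how much does each other level shift the barrier?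

What follows is electronic energy at B3LYP-D3(BJ)/def2-SVP in the gas phase, with each barrier counted from the reactant at its lowest located minimum, wherever nothing else is named. For the passage from `[CH2-][N+](C)(C)CC(C)C` to the two products, the calculation gives a 5.2 kcal/mol barrier at B3LYP-D3(BJ)/def2-SVP in the gas phase, in electronic energy, above the reactant at its lowest located minimum. The whole step comes with a -45.8 kcal/mol reaction energy at B3LYP-D3(BJ)/def2-SVP in the gas phase, in electronic energy, between the separate, relaxed molecules of the two sides.

The first single point comes next. Passing the saddle point now costs a 6.0 kcal/mol barrier at B3LYP-D3(BJ)/6-31G(d)//B3LYP-D3(BJ)/def2-SVP in the gas phase, in electronic energy, above the reactant at its lowest located minimum. The whole step comes with a -46.9 kcal/mol reaction energy at B3LYP-D3(BJ)/6-31G(d)//B3LYP-D3(BJ)/def2-SVP in the gas phase, in electronic energy, between the separate, relaxed molecules of the two sides. In electronic energy in the gas phase, the change from B3LYP-D3(BJ)/def2-SVP to B3LYP-D3(BJ)/6-31G(d)//B3LYP-D3(BJ)/def2-SVP moves the barrier, counted from the reactant at its lowest located minimum, by 0.8 kcal/mol: the two values count as about the same.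

Two further single points belong side by side. The step from `[CH2-][N+](C)(C)CC(C)C` meets a 7.0 kcal/mol barrier at PBE0-D3(BJ)/def2-SVP//B3LYP-D3(BJ)/def2-SVP in the gas phase, in electronic energy, above the reactant at its lowest located minimum. Its two products stand at a -43.3 kcal/mol reaction energy at PBE0-D3(BJ)/def2-SVP//B3LYP-D3(BJ)/def2-SVP in the gas phase, in electronic energy, between the separate, relaxed molecules of the two sides. In electronic energy in the gas phase, the change from B3LYP-D3(BJ)/def2-SVP to PBE0-D3(BJ)/def2-SVP//B3LYP-D3(BJ)/def2-SVP raises the barrier, counted from the reactant at its lowest located minimum, by 1.8 kcal/mol.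

At the second of this pair, the saddle point presents an 8.0 kcal/mol barrier at PBE0-D3(BJ)/def2-TZVP//B3LYP-D3(BJ)/def2-SVP in the gas phase, in electronic energy, above the reactant at its lowest located minimum. The products come with a -43.1 kcal/mol reaction energy at PBE0-D3(BJ)/def2-TZVP//B3LYP-D3(BJ)/def2-SVP in the gas phase, in electronic energy, between the separate, relaxed molecules of the two sides. In electronic energy in the gas phase, the change from B3LYP-D3(BJ)/def2-SVP to PBE0-D3(BJ)/def2-TZVP//B3LYP-D3(BJ)/def2-SVP raises the barrier, counted from the reactant at its lowest located minimum, by 2.8 kcal/mol.

One single point remains. Passing the saddle point here costs a 12.6 kcal/mol barrier at M06-2X/6-31G(d)//B3LYP-D3(BJ)/def2-SVP in the gas phase, in electronic energy, above the reactant at its lowest located minimum. The whole step comes with a -43.5 kcal/mol reaction energy at M06-2X/6-31G(d)//B3LYP-D3(BJ)/def2-SVP in the gas phase, in electronic energy, between the separate, relaxed molecules of the two sides. In electronic energy in the gas phase, the change from B3LYP-D3(BJ)/def2-SVP to M06-2X/6-31G(d)//B3LYP-D3(BJ)/def2-SVP raises the barrier, counted from the reactant at its lowest located minimum, by 7.4 kcal/mol.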